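Start with the drawing: `CC[C:6](/[CH:4]=[N:3]/c1ccccc1OC)=[N+:9]=[N-:2]>>CC[c:6]1[cH:4][n:3](-c2ccccc2OC)[n:2][n:9]1`. On the left, C6 carries the ethyl group and the diazo unit, with N9 as the middle nitrogen, formally positive, and N2 as the end nitrogen, formally negative. C6 is also joined to C4, which carries one hydrogen and is double-bonded to N3. N3 bears a benzene ring with a methoxy group on the ring carbon next to the point of attachment. The aryl group therefore stands directly on one of the two nitrogens that have to meet. The new bond is N3-N2, and it closes a five-membered ring of C6, C4, N3, N2 and N9, with the ethyl group on C6 and the aryl group on N3. The step drawn here, read from left to right, is a ring closure of an alpha-diazoimine to a 1,2,3-triazole.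

The saddle point of this step and the minima on both sides were optimised at B3LYP-D3(BJ)/def2-SVP, and every other level here is a single point on those structures. How high is the barrier to closing N3-N2, and how far does the number differ from level to level? The level is B3LYP-D3(BJ)/def2-SVP in the gas phase, the energies are given in electronic energy and a barrier is counted from the minimum at the reactant end of the path, unless something else is named. For this ring closure the calculation arrives at a barrier that comes to 5.5 kcal/mol above the minimum at the reactant end of the path, in electronic energy at B3LYP-D3(BJ)/def2-SVP in the gas phase. A single point on the same structures yields a barrier that comes to 9.2 kcal/mol above the minimum at the reactant end of the path, in electronic energy at M06-2X/6-311+G(d,p)//B3LYP-D3(BJ)/def2-SVP in the gas phase. The second single point, with another basis set, yields a barrier that comes to 9.7 kcal/mol above the minimum at the reactant end of the path, in electronic energy at M06-2X/def2-TZVP//B3LYP-D3(BJ)/def2-SVP in the gas phase.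

How much energy separates the open-chain reactant from the triazole? On the optimised structures themselves, the answer is a -21.3 kcal/mol reaction energy between the minima at the two ends of the path, in electronic energy at B3LYP-D3(BJ)/def2-SVP in the gas phase. The first single point puts down a -24.7 kcal/mol reaction energy between the minima at the two ends of the path, in electronic energy at M06-2X/6-311+G(d,p)//B3LYP-D3(BJ)/def2-SVP in the gas phase. The second one puts down a -24.5 kcal/mol reaction energy between the minima at the two ends of the path, in electronic energy at M06-2X/def2-TZVP//B3LYP-D3(BJ)/def2-SVP in the gas phase.

What does each single point do to the barrier, set against the level of the geometry? In electronic energy in the gas phase, the change from B3LYP-D3(BJ)/def2-SVP to M06-2X/6-311+G(d,p)//B3LYP-D3(BJ)/def2-SVP raises the barrier, counted from the minimum at the reactant end of the path, by 3.7 kcal/mol. For the second single point, in electronic energy in the gas phase, the change from B3LYP-D3(BJ)/def2-SVP to M06-2X/def2-TZVP//B3LYP-D3(BJ)/def2-SVP raises the barrier, counted from the minimum at the reactant end of the path, by 4.2 kcal/mol.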